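Notes to self: read the drawing before touching any energy. In `[CH2:5]=[CH:2]/[CH:3]=[CH:9]/C` a methyl group sits on C9, one end of the chain C9, C3, C2, C5, and C5 is a bare methylene end. C3 and C2 carry only hydrogen. In `[O:6]=[CH:1]CF` the carbonyl carbon C1 bears a fluoromethyl group and a hydrogen, and O6 has no substituent. The whole step as drawn: `C/[CH:9]=[CH:3]/[CH:2]=[CH2:5].FC[CH:1]=[O:6]>>C[C@H:9]1[CH:3]=[CH:2][CH2:5][O:6][C@@H:1]1CF`.

The step drawn here, read from left to right, is a hetero-Diels-Alder reaction of a diene with a heterodienophile.

C9-C1 and C5-O6 are the two new bonds. C9-C3, C2-C5 and C1-O6 each drop to a single bond, while C3-C2 rises to a double bond. The product ring holds six atoms: C9, C3, C2, C5, O6 and C1. At the transition state the reacting atoms form a ring of six atoms, and the arrangement is exo.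

From the structures one might expect the methyl group on C9 to help the contact between C9 and C1, but that is probably mistaken, as such a methyl tends to make the far end, C5, the more nucleophilic one. The forecaster reasoned that the fluoromethyl group would pull density from the carbonyl and make it a better partner than a plain alkyl aldehyde. The forecaster expected a concerted climb in the gas phase, with no acid to activate the carbonyl. The forecaster reasoned that trading two pi bonds for two sigma bonds should run downhill. It thought the strong carbon-oxygen pi bond and a methyl eclipsing the fluoromethyl group should leave less gain than an all-carbon case would, though it was mistaken about the eclipsing, as the two groups are trans on the product ring.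

So how high is the saddle point? Here the level is ωB97M-V/def2-TZVP//B3LYP-D3(BJ)/def2-SVP in the gas phase, energies are told in electronic energy and a barrier is measured from the separated molecules, save where something else is named. Starting from the bare electronic energy, the calculation arrives at a barrier of 26.5 kcal/mol in electronic energy above the separated molecules at ωB97M-V/def2-TZVP//B3LYP-D3(BJ)/def2-SVP in the gas phase. The blind forecast of 26.0 kcal/mol for the barrier in electronic energy above the separated molecules at ωB97M-V/def2-TZVP//B3LYP-D3(BJ)/def2-SVP in the gas phase came out 0.5 kcal/mol too low, which counts as a hit.

Now the other kinds of energy, one at a time. Zero-point energy is the vibrational energy a molecule keeps even at absolute zero. With that term included, the step shows a barrier of 29.2 kcal/mol in electronic energy with zero-point energy above the separated molecules at ωB97M-V/def2-TZVP//B3LYP-D3(BJ)/def2-SVP in the gas phase. Enthalpy comes next, with a barrier of 28.0 kcal/mol in enthalpy above the separated molecules at ωB97M-V/def2-TZVP//B3LYP-D3(BJ)/def2-SVP in the gas phase. The big one to remember is free energy: going from electronic energy to free energy (harmonic, 1 atm) at B3LYP-D3(BJ)/def2-SVP in the gas phase raises the barrier, counted from the separated molecules, by 16.0 kcal/mol. The step then stands at a barrier of 42.5 kcal/mol in free energy (harmonic, 1 atm) above the separated molecules at ωB97M-V/def2-TZVP//B3LYP-D3(BJ)/def2-SVP in the gas phase. Treating the low modes after Grimme gives a barrier of 42.7 kcal/mol in free energy (low modes after Grimme, 1 atm) above the separated molecules at ωB97M-V/def2-TZVP//B3LYP-D3(BJ)/def2-SVP in the gas phase. The other standard state gives a barrier of 40.6 kcal/mol in free energy (harmonic, 1 M) above the separated molecules at ωB97M-V/def2-TZVP//B3LYP-D3(BJ)/def2-SVP in the gas phase. With the Grimme treatment there, the step shows a barrier of 40.8 kcal/mol in free energy (low modes after Grimme, 1 M) above the separated molecules at ωB97M-V/def2-TZVP//B3LYP-D3(BJ)/def2-SVP in the gas phase.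

Last question: where does the step lead? The path shows a -23.6 kcal/mol reaction energy in electronic energy between the minima at the two ends of the path at B3LYP-D3(BJ)/def2-SVP in the gas phase. It also shows a -25.2 kcal/mol reaction energy in electronic energy between the minima at the two ends of the path at ωB97M-V/def2-TZVP//B3LYP-D3(BJ)/def2-SVP in the gas phase. The relaxed molecules give a -27.5 kcal/mol reaction energy in electronic energy between the separate, relaxed molecules of the two sides at ωB97M-V/def2-TZVP//B3LYP-D3(BJ)/def2-SVP in the gas phase. The blind forecast of -17.0 kcal/mol for the reaction energy in electronic energy between the separate, relaxed molecules of the two sides at ωB97M-V/def2-TZVP//B3LYP-D3(BJ)/def2-SVP in the gas phase came out 10.5 kcal/mol too high.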